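Question: how far, and which way, is the barrier of this step corrected? The ring of atoms in which the bonds change, at the saddle point of `FC(F)(F)/[CH:5]=[CH:6]/[CH:3]=[CH2:7].O=[N+]([O-])[CH:1]=[CH2:2]>>O=[N+]([O-])[C@H:1]1[CH2:7][CH:3]=[CH:6][C@@H:5](C(F)(F)F)[CH2:2]1`, has six atoms: C1, C2, C5, C6, C3 and C7, in an endo transition state with the nitro group as reference group. As drawn, from left to right, this step is a Diels-Alder reaction. One molecule is a chain of four carbons with two double bonds, C7-C3 and C6-C5, joined by the single bond C3-C6. C7 is a methylene end, and C5 carries the trifluoromethyl group and one hydrogen. The other molecule is nitroethene: its double bond is C1-C2, C1 carries the nitro group, and C2 is a methylene end. Two bonds form, C7-C1 and C5-C2. C7-C3, C6-C5 and C1-C2 each drop to a single bond, and C3-C6 rises to a double bond. The product is new in its ring of six carbon atoms, where C2 now links C1, with its nitro group, to C5, with its trifluoromethyl group. In this class two molecules meet at the saddle point; its barriers here are measured from the separated molecules, at B3LYP-D3(BJ)/def2-SVP, gas phase, on that level's own geometries and harmonic frequencies. Vibrations keep half a quantum each even at absolute zero: the zero-point energy; its change on the way to the saddle point goes into the barrier. In electronic energy the barrier is 8.2 kcal/mol, with zero-point energy 10.2 kcal/mol: this step's correction comes to +2.0 kcal/mol. Counted over 3,922 of the class's steps, the correction has a median of +1.7 kcal/mol; the middle four fifths reach from +1.3 kcal/mol to +2.1 kcal/mol; the step told here lies inside that range. The rule to carry over: electronic barrier plus 1.7 kcal/mol gives the barrier with zero-point energy, within 0.4 kcal/mol for at least four in five counted steps. For this step the sum is 9.9 kcal/mol, the computed barrier 10.2 kcal/mol: a gap of 0.3 kcal/mol, inside the margin. This step's electronic barrier is better taken from ωB97M-V/def2-TZVP, which on the same geometries gives 15.7 kcal/mol.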